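Let me write down what I have: `N[C:1]1=[CH:6][CH:2]1[CH3:9]>>N[C:1]1([CH3:9])[CH:6]=[CH:2]1`.

C9-C1 has to form. C2-C9 has to break. That is one bond made and one bond broken. C9 is the methyl carbon, and it brings its three hydrogens along. In the reactant it is bonded to C2; in the product it is bonded to C1. C1 carries the amino group on both sides of the arrow, so in the product the amino group and C9 share one ring carbon. C2 keeps its hydrogen.

Now the ring. The drawn ring has three atoms on each side of the arrow. Its members are C1, C6 and C2. The drawn double bond moves as well. C2-C6 rises to a double bond. C1-C6 drops to a single bond. In the reactant C1 and C6 are the two ends of the double bond. In the product C2 and C6 are the two ends, and C1 has four single bonds. My list holds four bonds: two that are made or broken, two that change order.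

To follow the path I fix my terms. Unless something else is named, an energy here is an electronic energy at B3LYP-D3(BJ)/def2-SVP in the gas phase, and a barrier is counted from the minimum at the reactant end of the path. The bond orders are of Wiberg's kind, in the IAO basis.

I look at C9 and its two partners, C1 and C2. At 4% of the stretch of the path in which the bonds change the electronic energy at B3LYP-D3(BJ)/def2-SVP in the gas phase is 33.9 kcal/mol above the minimum at the reactant end of the path, with C9-C1 at 2.50 Å (bond order 0.01), C2-C9 at 1.89 Å (0.89).

Where does the transition state lie? The transition state lies at 53% of the stretch of the path in which the bonds change. How far have the bond changes come there? Judged by how far the bond changes have come at the transition state, 53% on average (under 40% early, over 60% late), the transition state is central; the per cent of the stretch says where it lies on the way, which is another measure.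

How high is the climb to it? The calculation puts the climb at a barrier in electronic energy above the minimum at the reactant end of the path at B3LYP-D3(BJ)/def2-SVP in the gas phase that comes to 82.0 kcal/mol. Beside it stands a barrier in electronic energy above the minimum at the reactant end of the path at ωB97M-V/def2-TZVP//B3LYP-D3(BJ)/def2-SVP in the gas phase that comes to 86.4 kcal/mol.

Do C9-C1 and C2-C9 change together or one after the other? Along the path C9-C1 lags behind C2-C9. Along the path the bonds change in one stage. Where along the stretch does each of them reach the midpoint of its change? C2-C9 is half changed at 38% of the stretch of the path in which the bonds change, and C9-C1 is half changed at 65% of that stretch.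

Now C9 again, with C1 and C2 beside it. At 77% of the stretch of the path in which the bonds change the electronic energy at B3LYP-D3(BJ)/def2-SVP in the gas phase is 63.3 kcal/mol above the minimum at the reactant end of the path, with C9-C1 at 2.05 Å (bond order 0.71), C2-C9 at 2.46 Å (0.01). At 77% of that stretch the path is not yet at its end: the energy there lies 54.6 kcal/mol above the minimum at the product end of the path. The whole step carries an 8.7 kcal/mol reaction energy in electronic energy between the minima at the two ends of the path at B3LYP-D3(BJ)/def2-SVP in the gas phase.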